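Note to self: two ways of closing one ring. Start with what is drawn. One partner is `C[C:8]#[N+:5][CH2-:1]`. C1 at one end is a bare methylene carrying the formal minus, N5 in the middle carries the formal plus, and C8 at the other end bears a methyl group. The other partner is `CCC(=O)/[CH:9]=[CH:3]\C`. Its double bond is C3-C9, C9 bears the propanoyl group, C3 bears a methyl group, and the two groups are drawn cis.

Two ends meet two ends, and that can be done in two ways. The propanoyl-bearing carbon at unsubstituted carbon path, from here the unsubstituted-carbon path, is drawn as `C[C:8]#[N+:5][CH2-:1].CCC(=O)/[CH:9]=[CH:3]\C>>CCC(=O)[C@@H:9]1[CH2:1][N:5]=[C:8](C)[C@@H:3]1C`. Here C8-C3 and C1-C9 form. The propanoyl-bearing carbon at substituted carbon path, from here the substituted-carbon path, is drawn as `C[C:8]#[N+:5][CH2-:1].CCC(=O)/[CH:9]=[CH:3]\C>>CCC(=O)[C@H:9]1[C:8](C)=[N:5][CH2:1][C@H:3]1C`. Here C8-C9 and C1-C3 form. In both, C3-C9 drops to a single bond and N5-C8 drops from a triple to a double bond. The products are `CCC(=O)[C@@H:9]1[CH2:1][N:5]=[C:8](C)[C@@H:3]1C` and `CCC(=O)[C@H:9]1[C:8](C)=[N:5][CH2:1][C@H:3]1C`, each a five-membered ring with one carbon-nitrogen double bond. C9 ends up bonded to the methylene C1 in one and to the methyl-bearing C8 in the other.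

What would one expect from the structures alone? The forecaster reasoned that the propanoyl group would make the double bond electron-poor, so that donation from the ylide into its empty orbital would dominate. It reasoned that C3 should be the more electron-poor of the two alkene carbons. The forecaster pictured C8 as a carbene-like nucleophilic centre that would reach toward C3. C1 was thought to close the ring at C9, where the acyl group could stabilise negative charge. The forecaster expected that the methyl on C3 meeting the methyl on C8 would cost something on that path. The forecaster judged that the orbital matching would outweigh this cost. The forecaster expected that the unsubstituted-carbon path would have the lower barrier. It guessed the size of the gap as well.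

The level is ωB97M-V/def2-TZVP//B3LYP-D3(BJ)/def2-SVP in the gas phase, the energies are given in electronic energy and a barrier is counted from the separated molecules, unless something else is named. The blind forecast that the propanoyl-bearing carbon at unsubstituted carbon path would have the lower barrier holds: the barrier in electronic energy above the separated molecules at ωB97M-V/def2-TZVP//B3LYP-D3(BJ)/def2-SVP in the gas phase on the propanoyl-bearing carbon at substituted carbon path, 2.3 kcal/mol, is higher than that on the propanoyl-bearing carbon at unsubstituted carbon path, 0.3 kcal/mol. On the size of the gap, the blind forecast of 2.0 kcal/mol for the gap by which the propanoyl-bearing carbon at unsubstituted carbon path would lie below the other, both barriers taken in electronic energy above the separated molecules at ωB97M-V/def2-TZVP//B3LYP-D3(BJ)/def2-SVP in the gas phase, came out exactly right, which counts as a hit.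

Now the plain statement for these notes. The propanoyl-bearing carbon at unsubstituted carbon path is favoured over the propanoyl-bearing carbon at substituted carbon path, of the paths computed. In numbers, the barrier in electronic energy above the separated molecules at ωB97M-V/def2-TZVP//B3LYP-D3(BJ)/def2-SVP in the gas phase of the propanoyl-bearing carbon at substituted carbon path lies 2.0 kcal/mol above that of the propanoyl-bearing carbon at unsubstituted carbon path.

Next, the two saddle points, one at a time. Each has two carbon-carbon distances to read, the pair drawn as forming on that path. On each path one new bond ends at C3 and the other ends at C9. Bond orders are Wiberg bond orders in the IAO basis, at B3LYP-D3(BJ)/def2-SVP.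

On the unsubstituted-carbon path the pair is C8-C3 and C1-C9. In the optimised structure, C1-C9 at the transition state of the propanoyl-bearing carbon at unsubstituted carbon path, 2.77 Å, is longer than C8-C3, 2.32 Å. On the substituted-carbon path the partners are swapped, with C8 meeting C9 and C1 meeting C3. There, C1-C3 at the transition state of the propanoyl-bearing carbon at substituted carbon path, 2.39 Å, is shorter than C8-C9, 2.57 Å.

How far along the path do these saddle points sit? The transition state is early in both paths. And how do the two compare in the change of bond order? The two paths are about the same in the mean share of their change in bond order that the two forming bonds have made and the synchronicity, all at the transition state.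

Then the far end of each path, the two ring products, which differ in where C9 is attached. The reaction energy in electronic energy between the separate, relaxed molecules of the two sides at ωB97M-V/def2-TZVP//B3LYP-D3(BJ)/def2-SVP in the gas phase on the propanoyl-bearing carbon at unsubstituted carbon path, -76.7 kcal/mol, and that on the propanoyl-bearing carbon at substituted carbon path, -76.5 kcal/mol, are about the same.

One last entry for later: the same saddle points at the level used for the geometries. The barrier in electronic energy above the separated molecules at B3LYP-D3(BJ)/def2-SVP in the gas phase on the propanoyl-bearing carbon at unsubstituted carbon path, -2.8 kcal/mol, is lower than that on the propanoyl-bearing carbon at substituted carbon path, -0.4 kcal/mol.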